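Read the groups off the drawing: `FC(F)(F)[C@H:3]([CH2:5][CH:4]=[CH2:7])[C:2](c1ccccc1)=[CH2:8]>>FC(F)(F)/[CH:3]=[C:2](/c1ccccc1)[CH2:8][CH2:7][CH:4]=[CH2:5]`. The step drawn here, read from left to right, is a Cope rearrangement.

C3 is a stereocentre carrying one hydrogen and a trifluoromethyl group, and its two other bonds run to C5 and C2. Each of these two arms leads to a double bond. On one arm, C5 is a methylene group bonded to C4, and C4 carries one hydrogen and a double bond to the terminal methylene carbon C7. This arm is an allyl group on C3. On the other arm, C2 bears a phenyl group and a double bond to the terminal methylene carbon C8. The six carbons C8, C2, C3, C5, C4 and C7 make a chain with one double bond at each end. Neither end carbon, C7 or C8, carries any group. The trifluoromethyl group stands on C3, one end of the bond that breaks, and the phenyl group stands on the neighbouring C2.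

The two ends of the chain join: C7-C8 forms. C5-C3 breaks. C4-C5 rises to a double bond, and so does C3-C2. C7-C4 drops to a single bond, and so does C2-C8. At the saddle point the six reacting atoms form a ring of six atoms, a chair. The product is an open chain with a new link of two methylene groups, C8 and C7. Its stereocentre is gone: C3 now bears its hydrogen and the trifluoromethyl group on a double bond to C2, and C5 is a terminal methylene carbon on C4.

Both barriers are electronic energies in the gas phase, counted from the reactant at its lowest located minimum, on geometries from B3LYP-D3(BJ)/def2-SVP. This step's barrier reads 34.3 kcal/mol at M06-2X/def2-TZVP and 36.8 kcal/mol at ωB97M-V/def2-TZVP, a move by +2.5 kcal/mol. The class's own record, 506 steps computed alike: a median move of +2.2 kcal/mol, eight of ten from +1.8 kcal/mol to +2.8 kcal/mol: this step lies inside that span. What to allow for on a next step of this class computed alike: 0.6 kcal/mol around the barrier at M06-2X/def2-TZVP with the class's median added, as in eight of ten or more of these steps. Held against this step: the sum, 36.5 kcal/mol, lies 0.3 kcal/mol from the barrier at ωB97M-V/def2-TZVP, 36.8 kcal/mol: inside the allowance.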